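A: Start at the reactant end, with the ring whole: `C[c:3]1[n:9][n:4][n:5](-c2cccc([N+](=O)[O-])c2)[n:2]1`. Five atoms make up that ring, one carbon and four nitrogens. C3 carries the methyl group, and N5 carries the aryl ring with its nitro group.

B: Walk around the ring for me. Which atom is bonded to which?

A: C3 is bonded to N9 and N2, N9 to N4, N4 to N5, and N5 to N2. That closes the ring.

B: And what does the step do to that ring, as drawn?

A: The whole step, from left to right, is `C[c:3]1[n:9][n:4][n:5](-c2cccc([N+](=O)[O-])c2)[n:2]1>>C[C:3]#[N+:2][N-:5]c1cccc([N+](=O)[O-])c1.[N:9]#[N:4]`. As drawn, from left to right, this step is a loss of dinitrogen from a 2,5-disubstituted tetrazole to a nitrile imine.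

B: Which bonds have to go for that?

A: Two ring bonds break, C3-N9 and N5-N4. That frees the pair N9 and N4 as `N#N`, drawn with a triple bond between them. The other fragment is `C[C:3]#[N+:2][N-:5]c1cccc([N+](=O)[O-])c1`, an open chain running from C3 through N2 to N5.

B: And the groups on that chain?

A: The methyl group stays on C3 and the aryl ring stays on N5. C3 and N2 are drawn there with a triple bond.

B: Then C3-N9 and N5-N4 are the two bonds to watch. How do you count their change?

A: One convention for what comes: by bond order is meant the Wiberg bond order in the IAO basis, by charge the IAO charge.

B: Do C3-N9 and N5-N4 change together or one after the other?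

A: Along the path N5-N4 changes before C3-N9. In the calculation, N5-N4 reaches half of its change at 32% of the stretch of the path in which the bonds change. For the other ring bond, C3-N9 reaches half of its change at 56% of that stretch.

B: Now put energies on the path.

A: Unless something else is named, an energy here is an electronic energy at B3LYP-D3(BJ)/def2-SVP in the gas phase, and a barrier is counted from the minimum at the reactant end of the path.

B: Where does the transition state lie?

A: The transition state lies at 60% of the stretch of the path in which the bonds change. Judged by how far the bond changes have come, the transition state is late. The two bonds to inspect at that saddle point are C3-N9 and N5-N4. 60% into the stretch of the path in which the bonds change, the electronic energy at B3LYP-D3(BJ)/def2-SVP in the gas phase stands at 36.9 kcal/mol above the minimum at the reactant end of the path; C3-N9 is 1.77 Å long (bond order 0.54), N5-N4 is 2.19 Å long (0.30).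

B: How high is the climb?

A: The calculation gives a barrier of 36.9 kcal/mol in electronic energy above the minimum at the reactant end of the path at B3LYP-D3(BJ)/def2-SVP in the gas phase. Beside it stands a barrier of 44.3 kcal/mol in electronic energy above the minimum at the reactant end of the path at ωB97M-V/def2-TZVP//B3LYP-D3(BJ)/def2-SVP in the gas phase.

B: And past the saddle point?

A: Stay with C3-N9 and N5-N4 along the stretch. 100% into the stretch of the path in which the bonds change, the electronic energy at B3LYP-D3(BJ)/def2-SVP in the gas phase stands at 23.4 kcal/mol above the minimum at the reactant end of the path; C3-N9 is 2.44 Å long (bond order 0.06), N5-N4 is 2.49 Å long (0.07). The point at 100% of that stretch is not the path's end: its energy stands 8.3 kcal/mol above the minimum at the product end of the path. The step carries a reaction energy of 15.1 kcal/mol in electronic energy between the minima at the two ends of the path at B3LYP-D3(BJ)/def2-SVP in the gas phase.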